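`[Ru:4]<-1(<-[C]2N(c3c(cccc3C)C)C=CN2c2c(C)cccc2C)(<-[CH2:5]=[CH:3]1[C@@H]([C@H]([C@H]1CC[C@H]2CC(=O)C(=C)[C@@]12O)O)C)([Cl:6])(=[CH:1]c1ccc(F)cc1)[Cl:2]`

The answer starts from what stays the same on both sides of the step: Ru4 keeps the ligands that sit apart from the reacting carbons, C1 keeps its fluorophenyl group, and C3 keeps a branched chain that ends in a fused bicyclic ketone bearing a hydroxyl and an exocyclic methylene. The step reads as follows: `[Ru:4]<-1(<-[C]2N(c3c(cccc3C)C)C=CN2c2c(C)cccc2C)(<-[CH2:5]=[CH:3]1[C@@H]([C@H]([C@H]1CC[C@H]2CC(=O)C(=C)[C@@]12O)O)C)([Cl:6])(=[CH:1]c1ccc(F)cc1)[Cl:2]>>[Ru:4]1([Cl:2])([C@@H:3]([C@@H]([C@H]([C@@H]2[C@@]3(C(C(=O)C[C@@H]3CC2)=C)O)O)C)[CH2:5][C@@H:1]1c1ccc(F)cc1)([Cl:6])<-[C]1N(c2c(cccc2C)C)C=CN1c1c(cccc1C)C`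

In the starting complex Ru4 carries a dixylyl imidazolylidene carbene and two chloride ligands. The step is the closure of a four-membered ring from a ruthenium carbene and a bound alkene. In the drawing C1-C5 forms; the side-on hold of the alkene gives way to a bond from C3 to Ru4. In the end structure Ru4, C3, C5 and C1 make up the new ring, with the aryl on C1 and the chain on C3. At the end C5 touches Ru4, though the drawing shows no bond. OrbMol v2 (a neural network potential) yielded the energies and coordinates; OrbMol v2 was fitted to ωB97M-V/def2-TZVPD, and a small network taught at this level on similar steps corrected both geometries and energies. The complex was treated as a singlet throughout.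

The forecaster was given the structures, the type of step, the method and a remark on the start, but no number. The forecaster read the step as a compact, nearly concerted closure, in which C1 and C5 approached while the double bond from the metal to C1 and the alkene pi bond turned into metal-carbon single bonds. It reasoned that little had to be fully broken before the new bond paid back, and it expected a modest barrier, as is usual for this electron-rich carbene family. It judged that the strong donor carbene and the chlorides stabilised the metallacycle, and that the unhindered methylene C5 helped the approach. It rated the electronic effect of the fluorophenyl group as mild, while noting that closure cost its conjugation with the carbene carbon. Against this, it reasoned that the aryl on C1 and the branched, methyl-bearing chain on C3 would crowd the xylyl rings and chlorides, raising the barrier a little and eroding the usual slight downhill energy of ring formation. It also counted the strain of the new ring against closure. It therefore expected a product about level with the start, and a saddle point moderately early to central.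

How does the energy run along the path? The scale is gas-phase electronic energy, from the first minimum. The computation gives a 2.2 kcal/mol barrier. The path began from one starting conformer. The step ends 3.2 kcal/mol below its start, with an activation barrier of 5.4 kcal/mol for the way back. One barrier of the step, forward or back, lies near the error of the method. The electronic energies hold no zero-point energy. The verdicts on the energies come next. For the barrier the forecast stood at 7.5 kcal/mol, 5.3 kcal/mol too high. The guess for the end minus the start, -1.0 kcal/mol, lay 2.2 kcal/mol too high.

What does the geometry do along the same path? C1-C5 runs from 2.07 Å in the transition state to 1.58 Å in the second minimum. C3-C5 goes from 1.36 Å in the first minimum to 1.42 Å at the saddle and to 1.58 Å in the second minimum. Ru4-C1 moves from 1.84 Å in the first minimum to 1.86 Å at the saddle and to 1.97 Å in the second minimum. Ru4-C3 is 2.13 Å at the saddle and 1.96 Å in the second minimum, and at the transition state Ru4-C5 is 2.27 Å, in the second minimum 2.20 Å. The angle Cl2-Ru4-Cl6 is 170° in the first minimum, 172° at the saddle and 173° in the second minimum. The last verdict concerns the forming bond. The guess for C1-C5 at the saddle, 2.12 Å, ended up 0.05 Å too long.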